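`O(CC)C(c1c([n:8][n:3](-[c:5]2[cH:4]cc(c[c:2]2C)C)[c:6]1-[c:1]1ccc(N(C)C)cc1)C)=O`
`[n:16]1([c:15]([CH3:14])c(c[c:9]1-[c:13]1ccc(Cl)cc1)CNC1CCCCC1)-[c:12]1[cH:17]ccc[c:10]1C(F)(F)F`

A: The moving part is a single bond joining a ring nitrogen to a carbon of a benzene ring: N3-C5 in `O(CC)C(c1c([n:8][n:3](-[c:5]2[cH:4]cc(c[c:2]2C)C)[c:6]1-[c:1]1ccc(N(C)C)cc1)C)=O`, case A, and N16-C12 in `[n:16]1([c:15]([CH3:14])c(c[c:9]1-[c:13]1ccc(Cl)cc1)CNC1CCCCC1)-[c:12]1[cH:17]ccc[c:10]1C(F)(F)F`, case B.

B: The same kind of bond at both axes, then, with a ring at each end. What differs there?

A: The nitrogen of case A sits in a pyrazole, with a second nitrogen beside it; the nitrogen of case B sits in a pyrrole, with carbons on both flanks.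

B: And the motion itself?

A: The step, each time, is the passage of two linked aromatic rings through a common plane.

B: Which calculation stands behind the numbers?

A: Geometries and energies were computed with OrbMol v2 (a neural network potential).

B: Take case A first. Which neighbours guard the bond, and which atoms meet?

A: Around N3-C5 of case A, N8 is bare, C6 bears an aryl ring, C4 bears a hydrogen and C2 bears a methyl group. Going through the plane brings C6 of case A past C4 and N8 past C2.

B: How does the angle run along that path?

A: The twist about N3-C5 of case A goes from about 65° at the start to 0° in the transition structure and to about 65° at the end. A turn about C6-C1 of case A comes with the motion.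

B: Which contact tightens the most?

A: At the transition state, where C6 of case A meets C4, C1···H4 is down to 2.20 Å.

B: And what does the passage cost?

A: The scale is gas-phase electronic energy, from the first minimum. The profile gives a climb of 9.3 kcal/mol to the saddle point for case A. A single starting conformer stands behind each barrier. The end minus the start of case A is 0.1 kcal/mol, too little to call one the lower.

B: Now case B. Which atoms carry groups, and does any meeting set a group against a group?

A: Next to the axis of case B, C10 bears a trifluoromethyl group, C17 bears a hydrogen, C15 bears a methyl group and C9 bears an aryl ring. At the saddle point C15 of case B faces C17 and C9 faces C10.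

B: And the angle on this path?

A: The twist about N16-C12 of case B is about 80° at the start, 19° at the saddle point and about 80° at the end. C9-C13 of case B turns as well on the way.

B: The tightest contact?

A: Where C15 of case B passes C17, H14···H17 closes to 1.98 Å in the transition structure.

B: With those groups meeting, what does this passage cost?

A: This path runs through a saddle point 36.9 kcal/mol above the start for case B. End minus start of case B comes to 0.3 kcal/mol, and the two count as level.

B: Set the barriers side by side.

A: Case A passes over a barrier 27.6 kcal/mol lower than that of case B.

B: May we pin that gap on the axis alone?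

A: The molecules differ in more than the groups next to the axis. Case A carries an ethyl ester on its pyrazole and a dimethylamino group on its outer aryl ring; case B carries a cyclohexylaminomethyl arm on its pyrrole and a chlorine on its outer aryl ring.

B: What did the calculation learn from?

A: The potential imitates ωB97M-V/def2-TZVPD.

B: And how wide was the search?

A: Each molecule has a single located transition state here, and more may exist.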